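Read from the left of `Br[C:9](=[CH2:1])[CH:7]=[O:3].C1C[CH:6]=[CH:4]O1>>Br[C:9]1=[CH:7][O:3][C@H:4]2OCC[C@H:6]2[CH2:1]1`, the left-hand molecule carries a bromine atom on C9, which stands between the methylene end C1 and the aldehyde carbon C7 with its oxygen O3. The other molecule is a five-membered ring with its ring oxygen on C4 and a ring methylene group on C6, and C6 and C4 share the double bond.

As drawn, from left to right, this step is a hetero-Diels-Alder reaction of a heterodiene with an alkene.

Which atoms meet? The chain C1, C9, C7, O3 reacts at its two ends, and the alkene reacts at C6 and C4. Two bonds form: C1-C6 and O3-C4.

What becomes of the bonds already drawn? In the chain, C1-C9 drops to a single bond, C9-C7 rises to a double bond, and C7-O3 drops to a single bond. In the alkene, C6-C4 drops to a single bond.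

What is new in the product? A six-membered ring with O3 in it now shares the bond C6-C4 with the five-membered ring. C4 bears two oxygens, O3 and the ring oxygen, and C6 bears C1.

B3LYP-D3(BJ)/def2-SVP, gas phase, for energies, geometries and harmonic frequencies alike; in this class two molecules meet at the saddle point, and both barriers count from the separated molecules.

At absolute zero the vibrations still hold energy, the zero-point energy; its change up to the saddle point corrects the electronic barrier.

This step has an electronic barrier of 6.2 kcal/mol; with zero-point energy it stands at 8.4 kcal/mol: a correction of +2.2 kcal/mol.

Over 153 counted steps of the class: a median correction of +1.7 kcal/mol, +1.4 kcal/mol to +2.0 kcal/mol for four in five; this step's correction lies over that range.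

With 1.7 kcal/mol added, the electronic barrier met the barrier with zero-point energy within 0.3 kcal/mol in at least four of five counted steps; the same serves for a further step of the class.

The rule's answer for this step is 7.9 kcal/mol, the calculated barrier 8.4 kcal/mol; they part by 0.5 kcal/mol: outside the margin.

How often such an estimate holds was counted on some computed cases of the class; for further cases it may hold less often.

B3LYP-D3(BJ)/def2-SVP puts this step's electronic barrier too low: on the same geometries ωB97M-V/def2-TZVP gives 14.2 kcal/mol.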